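In `O=C[C:6]([CH:9]=[CH2:4])=[CH2:5].C[C:8](c1ccco1)=[S:7]>>C[C@@:8]1(c2ccco2)[CH2:4][CH:9]=[C:6](C=O)[CH2:5][S:7]1` the bonds that have to be made are C4-C8 and C5-S7, while C4-C9, C6-C5 and C8-S7 each drops to a single bond. As drawn, from left to right, this step is a hetero-Diels-Alder reaction of a diene with a thiocarbonyl compound. The diene `[CH2:4]=[CH:9][C:6](=[CH2:5])C=O` is also an aldehyde: its four diene carbons run C4, C9, C6, C5, with methylene ends at C4 and C5, one hydrogen on C9 and the formyl group on C6. The thiocarbonyl compound `C[C:8](=[S:7])c1ccco1` is a thioketone, in which C8 is double-bonded to S7 and carries a methyl group and a furan ring, attached through the ring carbon next to the ring oxygen. The product `C[C@@:8]1(c2ccco2)[CH2:4][CH:9]=[C:6](C=O)[CH2:5][S:7]1` is a single molecule holding a ring of six atoms, in the sequence S7, C8, C4, C9, C6, C5. C9-C6 rises to a double bond, the one double bond of the new ring. C8 bears four different groups in the product, namely the methyl group, the furan ring, S7 and C4, and it is drawn with one configuration. Reaction energies are differences between the separate, relaxed molecules of the two sides; the geometries come from B3LYP-D3(BJ)/def2-SVP and stay the same at both levels; the energies are electronic, in the gas phase. This step's reaction energy is -36.6 kcal/mol at B3LYP-D3(BJ)/def2-SVP and -41.4 kcal/mol at ωB97M-V/def2-TZVP, a shift of -4.8 kcal/mol. Among the 160 steps counted for this class, the same change of level shifts the reaction energy by -3.8 kcal/mol in the median, by -5.9 kcal/mol to -1.6 kcal/mol in eight of ten; this step is among those counted and lies inside that span. For a further step in this class, the reaction energy at ωB97M-V/def2-TZVP is estimated as the one at B3LYP-D3(BJ)/def2-SVP less 3.8 kcal/mol, allowing 2.2 kcal/mol, that span's farthest reach from its median; the margin is on the shift between the two levels alone, not on how accurate either level is; in this class the margin exceeds half of the median shift (2.2 kcal/mol against 3.8 kcal/mol): eight of ten counted steps shift the same way, by anything from -5.9 kcal/mol to -1.6 kcal/mol, so the rule gives the direction rather than the size. On this step: -36.6 kcal/mol less 3.8 kcal/mol gives -40.4 kcal/mol; the value computed at ωB97M-V/def2-TZVP is -41.4 kcal/mol; the two values lie 1.0 kcal/mol apart, inside the margin; taken over unchanged, the value at B3LYP-D3(BJ)/def2-SVP would lie 4.8 kcal/mol from the one at ωB97M-V/def2-TZVP.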